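Let's start with what you can read straight off the drawing, before any energy comes in. Here is the first reaction: `C[C:1](C)=[N+:3]=[N-:5].CC(=O)N(C)C[C:2]#[CH:6]>>CC(=O)N(C)C[C:2]1=[CH:6][N:5]=[N:3][C:1]1(C)C`. Look at the reacting atoms of `C[C:1](C)=[N+:3]=[N-:5]`. C1 carries two methyl groups and a double bond to N3, and N3 is bonded to the terminal N5. The formal charges are plus on N3 and minus on N5. In the other molecule, C2 and C6 are joined by a triple bond. C6 carries a hydrogen, and C2 carries a methylene group. That methylene bears the acetyl(methyl)amino group.

Now the second reaction: `C[C:1](C)=[N+:3]=[N-:5].COC(=O)CC[C:2]#[CH:6]>>COC(=O)CC[C:2]1=[CH:6][N:5]=[N:3][C:1]1(C)C`. What has changed? C1, N3, N5, C6 and C2 are all as they were, and the methylene on C2 is still there. The one difference is the group on that methylene, now (methoxycarbonyl)methyl. The change therefore sits one carbon away from C2, on no atom that gains a bond. Which bonds are at stake? Two bonds form, C1-C2 and N5-C6, and a ring of five atoms closes, while C1-N3 drops to a single bond and C2-C6 to a double bond.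

That leaves you with some open questions. Does a group at this distance touch the barrier at all? Does it show up at C1-C2, the new bond at its own end of the alkyne? Does it reach N5-C6?

Take the barrier to begin with, and fix the convention: the level is ωB97M-V/def2-TZVP//B3LYP-D3(BJ)/def2-SVP in the gas phase, the energies are given in electronic energy and a barrier is counted from the separated molecules, unless something else is named. So how high is it in each case? Going from the (methoxycarbonyl)methyl member to the acetyl(methyl)amino member lowers the barrier in electronic energy above the separated molecules at ωB97M-V/def2-TZVP//B3LYP-D3(BJ)/def2-SVP in the gas phase by 2.5 kcal/mol, from 12.9 kcal/mol to 10.4 kcal/mol.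

Next, turn to the transition states, where bond orders are Wiberg bond orders in the IAO basis and charges are IAO charges, at B3LYP-D3(BJ)/def2-SVP. Where on the path does each one stand? The transition state is early in both members.

The changed group stands nearest to C2. The bond to ask about is therefore C1-C2, and then N5-C6. How do these two compare in the acetyl(methyl)amino member? C1-C2 and N5-C6 are about equally far along at the transition state of the acetyl(methyl)amino member.

And what do you see when you set the two members side by side? The two members are about the same in the mean share of their change in bond order that the two forming bonds have made, the charge on C1, the charge on N5, the charge on C2, the charge on C6 and the synchronicity, all at the transition state.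

Where does each reaction end up? The reaction energy in electronic energy between the separate, relaxed molecules of the two sides at ωB97M-V/def2-TZVP//B3LYP-D3(BJ)/def2-SVP in the gas phase for the acetyl(methyl)amino member, -63.1 kcal/mol, is lower than that for the (methoxycarbonyl)methyl member, -60.5 kcal/mol.

One last question for you: what do the two barriers look like at the level the geometries came from? The barrier in electronic energy above the separated molecules at B3LYP-D3(BJ)/def2-SVP in the gas phase for the acetyl(methyl)amino member, 6.7 kcal/mol, is lower than that for the (methoxycarbonyl)methyl member, 9.6 kcal/mol.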